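Exam question: what happens to the bonds in the step `C[C-:1]([CH:9]=[CH2:8])[N+:2]#[C:3]C1CCCC1>>C[C:1]1=[CH:9][CH2:8][C:3](C2CCCC2)=[N:2]1`, and how high is its barrier?

C3-C8 is the one bond that has to form, and the drawing shows none that breaks. C1-C9 rises to a double bond, C9-C8 drops to a single bond and N2-C3 drops from a triple to a double bond. The new bond joins C3, an end of the triple bond, to C8, the methylene end of the vinyl group. In the reactant, C1 carries that vinyl group, a methyl group and the formal negative charge. N2 carries the formal positive charge and links C1 to C3, and C3 bears the cyclopentyl ring. The drawn product holds a five-membered ring that contains nitrogen, joined by a single bond to the cyclopentyl ring. As drawn, from left to right, this step is a 1,5-electrocyclisation of a C-vinyl nitrile ylide.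

The charges are IAO charges and the bond orders are of Wiberg's kind, in the IAO basis, at B3LYP-D3(BJ)/def2-SVP. Four questions are open. How long is the forming bond at the transition state? How far have the bonds of the chain moved there? Does charge shift at the two carbons that join? Does the path pass through an intermediate?

The optimised saddle point has C3-C8 measuring 2.44 Å at the transition state, and the product has C3-C8 measuring 1.52 Å at the product end of the path. The new bond stands at a bond order of 0.31 for C3-C8 at the transition state, and C3-C8 has covered 24% of the way to its product bond order. The saddle point is early. Within the chain, the saddle point carries a bond order of 1.32 for C1-C9 at the transition state and a bond order of 1.58 for C9-C8. C1-N2 is drawn single on both sides, and its order is a question for the calculation alone. The saddle point carries a bond order of 1.36 for C1-N2.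

Now the two joining carbons. The reactant has a charge of -0.05 e on C3 at the reactant end of the path, and the saddle point has a charge of 0.04 e on C3 at the transition state. At the other end, the reactant has a charge of -0.32 e on C8 at the reactant end of the path, and the saddle point has a charge of -0.33 e on C8 at the transition state. As for intermediates, the path runs in one stage.

How high is the climb to this saddle point? What follows is electronic energy with zero-point energy at ωB97M-V/def2-TZVP on geometries from B3LYP-D3(BJ)/def2-SVP in the gas phase, with each barrier counted from the reactant at its lowest located minimum, wherever nothing else is named. The climb comes out as a barrier of 9.0 kcal/mol at ωB97M-V/def2-TZVP//B3LYP-D3(BJ)/def2-SVP in the gas phase, in electronic energy with zero-point energy, above the reactant at its lowest located minimum. And with a continuum medium around the molecule? The barrier, counted from the reactant at its lowest located minimum, moves by 0.6 kcal/mol on the way from the gas phase into the SMD (solvation model based on density) continuum model of acetonitrile, at B3LYP-D3(BJ)/def2-SVP, in electronic energy: the two values count as about the same. Where does the step end? It closes with a -49.5 kcal/mol reaction energy at ωB97M-V/def2-TZVP//B3LYP-D3(BJ)/def2-SVP in the gas phase, in electronic energy with zero-point energy, between the reactant and the product, each at its lowest located minimum.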